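`C[C:3](C)=[S+:1][O-:8].N#Cc1cccc([C:2]#[CH:7])c1>>C[C:3]1(C)[S:1][O:8][C:2](c2cccc(C#N)c2)=[CH:7]1`

`C[C:3](C)=[S+:1][O-:8].C[C:2]#[CH:7]>>C[C:3]1(C)[S:1][O:8][C:2](C)=[CH:7]1`

Each of the two reactions drawn here, read from left to right, is a 1,3-dipolar cycloaddition of a sulfine (a thiocarbonyl oxide) to an alkyne.

What stays the same in the 3-cyanophenyl member and the methyl member is the sulfine: C3 carries two methyl groups and is double-bonded to S1, and S1 carries a positive charge and is bonded to O8, which carries a negative charge. The other partner in each is a terminal alkyne, with C2 triple-bonded to C7 and a hydrogen on C7. The bond changes are the same in both reactions. Two bonds form: C3-C7 and O8-C2. No bond is drawn as broken outright. C3-S1 drops to a single bond, and C7-C2 is a double bond in the products. The formal charges on S1 and O8 are gone in the products, where the two atoms stay bonded.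

The one change between the members sits directly on C2, an atom that takes on a new bond. In the 3-cyanophenyl member, C2 holds a benzene ring, joined through one ring carbon, with a cyano group at the meta position of that ring. In the methyl member, C2 holds a methyl group. Each product is a five-membered ring of one sulfur, one oxygen and three carbons, running S1, O8, C2, C7, C3 and back to S1. In that ring, C2 keeps its group, C7 its hydrogen and C3 its two methyl groups.

No lower barrier is named where the two lie within 1.0 kcal/mol; a barrier means, for both members, the height above the separated molecules; electronic energy and the gas phase apply to every barrier here; no structure is optimised anew for either level: the geometries are those of B3LYP-D3(BJ)/def2-SVP.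

The barriers at B3LYP-D3(BJ)/def2-SVP are 12.6 kcal/mol for the 3-cyanophenyl member and 14.2 kcal/mol for the methyl member: the two lie 1.6 kcal/mol apart, and the 3-cyanophenyl member has the lower barrier.

At B3LYP-D3(BJ)/def2-TZVP, the 3-cyanophenyl member has a barrier of 19.2 kcal/mol and the methyl member one of 21.5 kcal/mol; between the two lies a gap of 2.3 kcal/mol, the 3-cyanophenyl member being the lower.

With the change of level the 3-cyanophenyl member's barrier moves by +6.6 kcal/mol and the methyl member's by +7.3 kcal/mol; taken as the methyl member's barrier less the 3-cyanophenyl member's, the gap is +1.6 kcal/mol at B3LYP-D3(BJ)/def2-SVP and +2.3 kcal/mol at B3LYP-D3(BJ)/def2-TZVP, a move of 0.7 kcal/mol.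

For the 562 pairs counted in this class, which 457 reactions make up, the median size of a barrier's move is 8.1 kcal/mol, that of a gap's move 0.6 kcal/mol; 1.0 kcal/mol or less is the move of eight gaps in ten; counted over the 276 pairs whose gap is called at B3LYP-D3(BJ)/def2-SVP: the same order at B3LYP-D3(BJ)/def2-TZVP in 217, the other order in none, too close to call in 59; this pair is among those counted.

If a further pair of this class is in question, the gap at B3LYP-D3(BJ)/def2-SVP carries over to B3LYP-D3(BJ)/def2-TZVP as it is, within 1.0 kcal/mol in eight cases of ten; a single barrier is another matter: its median move, 8.1 kcal/mol, is at least twice the gap's, 0.6 kcal/mol; none of these numbers says how accurate either level is.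

This pair's gap moves by 0.7 kcal/mol, within the allowance of 1.0 kcal/mol; the order of the two holds, with the 3-cyanophenyl member the lower at B3LYP-D3(BJ)/def2-SVP as at B3LYP-D3(BJ)/def2-TZVP.

How often such an estimate holds was counted on some computed cases of the class; for further cases it may hold less often.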